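Every bond stays in place on both sides of this step, and a single drawing serves for start and end: `O=C(Oc1ccc([CH2:5][C:7](=S)[N:6]2[CH2:1][CH2:3][O:4][CH2:2][CH2:8]2)cc1)c1ccccc1`. You asked what moves in it, and we can read that off the atoms. At the far end, a benzoyl group sits on an oxygen of a benzene ring. Opposite that oxygen, the same ring carries the methylene carbon C5, and C5 is bonded to C7, a carbon that bears sulfur. C7 is bonded to N6, and N6 belongs to a ring that runs N6-C1, C1-C3, C3-O4, O4-C2, C2-C8 and C8 back to N6. C1, C2, C3 and C8 are all methylene carbons, and O4 faces N6 across the ring. C1 and C8 flank N6, while the sulfur and C5 sit on C7 beside them. The motion is a morpholine ring moving out of its chair. The whole arm with both benzene rings hangs on this ring through C7-N6. The drawing leaves some questions open. Does N6 keep its three bonds in one plane while the ring folds? Does the group at C7 turn about C7-N6? How deep is the pucker along the way, and what does the climb cost? The neural network potential OrbMol v2 yielded both geometries and energies. Take the shape first. From the chair the ring passes to a twist-boat. In the chair the total pucker of the ring is 0.57 Å, at the saddle point 0.60 Å, in the twist-boat 0.72 Å. The angle sum at N6 moves from about 360° through 360° in the transition state to about 360°. The twist about C7-N6 (zero when flat) is about 0° at the transition state. Now the energies. Numbers mean gas-phase electronic energy, counted from the starting form. The ring climbs a 7.7 kcal/mol barrier. The barrier is that of a single initial conformer. The end lies 4.2 kcal/mol above the start. From the twist-boat, the ring faces a barrier of 3.5 kcal/mol for the way back. The potential was fitted to ωB97M-V/def2-TZVPD. All of these numbers belong to this single path through the ring. Other ways out of this chair, and the other chair, were not computed.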